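`FC(F)(F)[C:7]#[N+:6][O-:1].CC(=O)O[C:9]1=[CH:3]CCC1`

The question is which bonds this step makes, between which atoms, and where the step stands in its class when it is computed in two ways.

C7, the carbon of the nitrile oxide, carries a trifluoromethyl group and is triply bonded to N6, which carries O1. C9, one alkene carbon of the other molecule, carries the oxygen of an acetate group and a ring methylene; C3, the second alkene carbon, carries one hydrogen and a ring methylene. The reaction as drawn is `FC(F)(F)[C:7]#[N+:6][O-:1].CC(=O)O[C:9]1=[CH:3]CCC1>>CC(=O)O[C@:9]12CCC[C@H:3]1[O:1][N:6]=[C:7]2C(F)(F)F`. The step drawn here, read from left to right, is a 1,3-dipolar cycloaddition of a nitrile oxide to an alkene.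

The left side holds two molecules. One is trifluoroacetonitrile oxide, `[O-:1][N+:6]#[C:7]C(F)(F)F`, with a formal plus charge on N6 and a formal minus charge on O1. The other is cyclopentenyl acetate, `CC(=O)O[C:9]1=[CH:3]CCC1`, whose carbon ring has five members and contains the double bond C9-C3. The right side holds one molecule, `CC(=O)O[C@]12CCC[C@H]1ON=C2C(F)(F)F`, which has no formal charges.

Two bonds form: C7-C9 and O1-C3. No link between two atoms is gone on the product side, but C7-N6 drops to a double bond and C9-C3 drops to a single bond. The new ring consists of O1, N6, C7, C9 and C3, and it shares C9-C3 with the carbon ring. In the product, C9 is bonded to the acetate oxygen, C7, C3 and a ring methylene, while C3 is bonded to O1, C9, a ring methylene and one hydrogen. Both atoms are drawn with a defined configuration.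

The geometries come from B3LYP-D3(BJ)/def2-SVP and stay the same at both levels; all energies are electronic energies in the gas phase; by reaction energy is meant the difference between the separate, relaxed molecules of the two sides. This step's reaction energy reads -55.3 kcal/mol at M06-2X/def2-TZVP and -59.4 kcal/mol at ωB97M-V/def2-TZVP: a shift of -4.1 kcal/mol. Over 1,539 counted steps of this class, the median shift is -4.3 kcal/mol and eight of ten fall between -5.1 kcal/mol and -3.3 kcal/mol; this step is among those counted and lies inside that span. Given a further step of the class, take 4.3 kcal/mol off its reaction energy at M06-2X/def2-TZVP to estimate the one at ωB97M-V/def2-TZVP, usually to within 1.0 kcal/mol (how far that span reaches from its median); the margin is on the shift between the two levels alone, not on how accurate either level is. For this step the rule yields -55.3 kcal/mol less 4.3 kcal/mol, that is -59.6 kcal/mol; the value computed at ωB97M-V/def2-TZVP is -59.4 kcal/mol, a gap of 0.2 kcal/mol, inside the margin.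

How often such an estimate holds was counted on some computed cases of the class; for further cases it may hold less often.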